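Start with what sits on and next to the reacting atoms in the drawing: `COC(=O)[C@@H]1C[C@@H:1]2[CH:5]=[C:7](C(=O)OC)[C@H:9]1[O:6][C:4]2=O>>COC(=O)[C@@H]1C[CH:1]=[CH:5][C:7](C(=O)OC)=[CH:9]1.O=[C:4]=[O:6]`. The step drawn here, read from left to right, is a retro-Diels-Alder loss of carbon dioxide from the bicyclic adduct of a 2-pyrone and an alkene. The reactant is a bicycle: a six-membered carbon ring whose atoms C1 and C9 are spanned by a two-atom bridge, C4 and O6. C4 is a carbonyl carbon, bonded to C1 and to O6, and O6 is bonded to C9, with the bridge forming an ester inside the bicycle. C1 carries one hydrogen and is bonded to C5 and to a ring methylene carbon. C9 carries one hydrogen and is bonded to C7 and to a ring carbon that bears a methyl ester group. C7 bears a second methyl ester group, and C5 carries one hydrogen. C5-C7 is the one carbon-carbon double bond of the ring. Two bonds break: C1-C4 and C9-O6. O6-C4 rises to a double bond, and the bridge atoms with the carbonyl oxygen come away as `O=C=O`. In the ring, C5-C7 drops to a single bond, C1-C5 rises to a double bond and C7-C9 rises to a double bond. The carbon ring comes out as `COC(=O)[C:7]1=[CH:9][C@H](C(=O)OC)C[CH:1]=[CH:5]1`, a cyclohexadiene with its methylene carbon and its ester-bearing saturated carbon lying between C1 and C9. The level is B3LYP-D3(BJ)/def2-SVP throughout, and the kind of energy is electronic; no structure was relaxed in a solvent model: each such model acts on the gas-phase geometries as they are; barriers are heights above the reactant at its lowest located minimum. The barrier of this step is 33.1 kcal/mol in a conductor-like polarizable continuum model of acetonitrile, 33.2 kcal/mol in the SMD (solvation model based on density) continuum model of acetonitrile, a shift of +0.1 kcal/mol with the change of model. Taking the 400 counted steps of the class together, a median shift of +0.3 kcal/mol is found, and a span of +0.1 kcal/mol to +0.4 kcal/mol for eight of ten; this step belongs to those counted and lies at the lower edge of that span. For a further step that belongs to this class, add 0.3 kcal/mol to its barrier in the conductor-like model of acetonitrile to estimate the one in the SMD model of acetonitrile; that estimate has a margin of 0.2 kcal/mol, the farthest that the span runs from its median; the margin tells how well the one model's barrier can stand in for the other's, nothing on either model's accuracy; the margin of this class is larger than half of its median shift (0.2 kcal/mol against 0.3 kcal/mol): in eight of ten counted steps the barrier shifts the same way, by +0.1 kcal/mol at one end and +0.4 kcal/mol at the other. Taking this step as the case, 33.1 kcal/mol plus 0.3 kcal/mol is 33.4 kcal/mol, beside 33.2 kcal/mol computed in the SMD model of acetonitrile; the two lie 0.2 kcal/mol apart, inside the margin; the barrier in the conductor-like model of acetonitrile, left as it is, lies 0.1 kcal/mol from the value computed in the SMD model of acetonitrile: nearer than the rule's estimate.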